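Start with what the forecaster could see, and what it could not. It had the drawn structures, the list of bonds that change, the level and the medium. It had no energy, no length and no bond order. You are in the same position for the next few minutes, so look at the drawing with me.

The reactant is `C[N:5]1[CH:1]=[CH:2][CH:6](O)[NH:9]1`, a five-membered ring. Going round it you meet N5, which carries a methyl group, then C1, C2, C6 with its hydroxyl group, and N9 with its hydrogen, which is joined to N5 again. The products are `C/[N:5]=[NH+:9]/[CH-:6]O` and `[CH:1]#[CH:2]`. What has to happen? C6-C2 breaks and N5-C1 breaks. That frees C1 and C2 as the two-carbon fragment, in which C1-C2 is drawn double in the ring and triple in the product. What remains is the chain of N5, N9 and C6, drawn with a positive formal charge on N9 and a negative one on C6, and with N5-N9 going from single in the ring to double in the product.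

How did the forecaster go on from there? The forecaster reasoned that two sigma bonds would be given up in exchange for one further pi bond and a charge-separated fragment of limited stability. It reasoned that the opposite direction, the addition, should release a good deal of energy, so the ring opening should cost a good deal. From this the forecaster concluded that the transition state should lie late, with both breaking bonds already stretched. For the barrier, the forecaster assumed that there would be hardly any cost beyond the reaction energy itself. On the lengths, the forecaster argued that C6-C2 should be the weaker of the two ring bonds, since the carbon it leaves would be flanked by N9 and the oxygen. It reasoned also that a carbon-carbon bond should stretch more readily than a bond to a nitrogen that would be taking on double-bond character. The forecaster therefore expected C6-C2 to be the longer of the two at the transition state.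

Now the calculation, one thing at a time. Where do the two bonds begin? The optimised ring has C6-C2 measuring 1.51 Å at the reactant end of the path and N5-C1 measuring 1.39 Å. How long is the carbon-carbon contact at the top of the path? The saddle point shows C6-C2 measuring 2.46 Å at the transition state. On that distance, the forecast of 2.25 Å for C6-C2 was 0.21 Å too short. The nitrogen-carbon contact comes next, with N5-C1 measuring 2.29 Å. The forecast of 2.05 Å for N5-C1 was 0.24 Å too short.

Lengths are one way of asking how far a bond has come; bond orders are another. A word on terms: by bond order is meant the Wiberg bond order in the IAO basis, by charge the IAO charge, at B3LYP-D3(BJ)/def2-SVP. In the computed saddle point you find a C6-C2 bond order of 0.20 at the transition state and an N5-C1 bond order of 0.25. The two-carbon fragment has a C1-C2 bond order of 2.69, and in the chain there is a C6-N9 bond order of 1.38. As a share of the whole change, on average the two breaking bonds stand at 80% of their change in bond order. And the course of the path? There, the path runs in one stage. As to where the saddle point lies along it, the blind forecast that the transition state would be late holds: this is a late transition state.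

That leaves the energies, and you need the convention: energies are given in electronic energy at ωB97M-V/def2-TZVP//B3LYP-D3(BJ)/def2-SVP in the gas phase, unless something else is named, and a barrier is counted from the minimum at the reactant end of the path. What does splitting the ring cost from end to end? The calculation finds a reaction energy of 72.2 kcal/mol in electronic energy between the minima at the two ends of the path at ωB97M-V/def2-TZVP//B3LYP-D3(BJ)/def2-SVP in the gas phase. How high is the top? The climb comes out as an 82.3 kcal/mol barrier in electronic energy above the minimum at the reactant end of the path at ωB97M-V/def2-TZVP//B3LYP-D3(BJ)/def2-SVP in the gas phase. Against this number, the blind forecast of 45.0 kcal/mol for the barrier in electronic energy above the minimum at the reactant end of the path at ωB97M-V/def2-TZVP//B3LYP-D3(BJ)/def2-SVP in the gas phase was 37.3 kcal/mol too low. At this level, the cost beyond the reaction energy is also larger than the forecaster assumed.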